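`C/[N+:8]([CH2-:2])=[CH:1]/C#N.C[C:5](C=O)=[CH2:7]>>C[N:8]1[CH2:2][CH2:7][C@:5](C)(C=O)[C@@H:1]1C#N`

`C/[N+:8]([CH2-:2])=[CH:1]/C#N.C[C:5](C#N)=[CH2:7]>>C[N:8]1[CH2:2][CH2:7][C@:5](C)(C#N)[C@@H:1]1C#N`

Read from left to right, both reactions drawn here are of one class: each is a 1,3-dipolar cycloaddition of an azomethine ylide to an alkene.

The formyl member and the cyano member start from one ylide: N8 carries a methyl group and is drawn with a positive charge, the methylene carbon C2 is drawn with a negative charge, and N8 is double-bonded to C1, which carries a cyano group of its own. The alkene partner in each case has a terminal methylene carbon, C7, double-bonded to C5, and C5 carries a methyl group. In both members two new bonds form, C1-C5 and C2-C7, and no bond is drawn as breaking outright. C5-C7 drops to a single bond, and so does C1-N8. The one group that is changed is the other substituent on C5: a formyl group in the formyl member, a cyano group in the cyano member. It sits directly on an atom that gains a bond, C5, the alkene carbon that joins C1. The products are five-membered rings, pyrrolidines, and the ring runs N8, C2, C7, C5, C1 and back to N8. Each product keeps the methyl group on N8 and the cyano group on C1, and C5 ends up with four carbon neighbours: C1, C7, the methyl group and the changed group.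

Electronic energy and the gas phase apply to every barrier here; one set of geometries, from B3LYP-D3(BJ)/def2-SVP, serves both levels; a barrier means, for both members, the height above the separated molecules; two barriers that lie 1.0 kcal/mol or less apart count as too close to call. Each member's transition state is the exo one; the endo paths are not compared here. At M06-2X/def2-TZVP one finds a barrier of 2.6 kcal/mol for the formyl member and of 4.8 kcal/mol for the cyano member: the two lie 2.2 kcal/mol apart, and the formyl member has the lower barrier. At ωB97M-V/def2-TZVP the barrier is 2.8 kcal/mol for the formyl member and 5.0 kcal/mol for the cyano member, a gap of 2.2 kcal/mol with the formyl member as the lower. The change from M06-2X/def2-TZVP to ωB97M-V/def2-TZVP moves the formyl member's barrier by +0.2 kcal/mol and the cyano member's by +0.2 kcal/mol; the gap, the cyano member's barrier less the formyl member's, stays at +2.2 kcal/mol: unchanged to the tenth. Over 93 counted pairs, made of 110 reactions of this class, a barrier's move has a median size of 0.2 kcal/mol, a gap's move one of 0.2 kcal/mol, and eight of ten gaps move by no more than 0.4 kcal/mol; the order that is called at M06-2X/def2-TZVP, in 60 pairs, stands at ωB97M-V/def2-TZVP in 56, is turned round in none and is too close to call in 4; the count takes in this pair too. Should a further pair of this class come up, the gap at ωB97M-V/def2-TZVP is estimated as the gap at M06-2X/def2-TZVP, plus or minus 0.4 kcal/mol in eight cases of ten; a barrier's own median move, 0.2 kcal/mol, does not exceed a gap's 0.2 kcal/mol; these numbers leave aside how near either level comes to the truth. Here the gap moves by 0.0 kcal/mol, which is within the allowance of 0.4 kcal/mol; the order of the two holds, with the formyl member the lower at M06-2X/def2-TZVP as at ωB97M-V/def2-TZVP.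

How often such an estimate holds was counted on some computed cases of the class; for further cases it may hold less often.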